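`C[S@:5](=[O:7])[S:2][CH2:9]c1ccccc1`

The forecaster thought first of the oxygen on S5 when it saw the structures. The step as drawn is `C[S@:5](=[O:7])[S:2][CH2:9]c1ccccc1>>C[S:5][OH:7].c1ccc([CH:9]=[S:2])cc1`. As drawn, from left to right, this step is a syn elimination of a thiosulfinate over five centres, giving a thiocarbonyl compound and a sulfenic acid.

Start with what the drawing itself tells a chemist. S5 carries the methyl group and O7, and it is bonded to S2. S2 is bonded to C9, the carbon that holds the phenyl ring and H9. The right side shows two molecules, the sulfenic acid `C[S:5][OH:7]` and the thiocarbonyl compound `[S:2]=[CH:9]c1ccccc1`. In the sulfenic acid the former H9 is bonded to O7, and in the thiocarbonyl compound C9 and S2 share a double bond. Reading one side against the other, H9-O7 forms while H9-C9 and S2-S5 break. C9-S2 rises to a double bond, and S5-O7 drops to a single bond.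

The forecaster reasoned that O7 would reach over and pull H9 off C9. It judged that S2-S5 would be a weak bond and would give way readily. It reasoned that the phenyl ring should steady the new thiocarbonyl fragment and that some of this help should be felt at the transition state. Against this the forecaster argued that a tight cyclic passage would cost energy. It also thought that a hydrogen passing between two electronegative centres would add to the bill, though that premise is mistaken, as H9 passes from carbon to oxygen and only the oxygen is such a centre. The forecaster judged the barrier by weighing these two sides against each other. For the hydrogen transfer it pictured a fairly even sharing, with H9 roughly midway between C9 and O7. It expected H9-O7 to be somewhat shorter than H9-C9. The forecaster concluded that balanced breaking and forming would make the transition state central.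

Now to the calculation, and to the question of how high the climb is. Barriers are counted from the reactant at its lowest located minimum; unless something else is named they are given in free energy (low modes after Grimme, 1 M), in the gas phase, at ωB97M-V/def2-TZVP//B3LYP-D3(BJ)/def2-SVP. The two sides of the drawing differ by a reaction energy of 5.5 kcal/mol in free energy (low modes after Grimme, 1 M) between the separate, relaxed molecules of the two sides at ωB97M-V/def2-TZVP//B3LYP-D3(BJ)/def2-SVP in the gas phase. Getting over the top takes a 22.5 kcal/mol barrier in free energy (low modes after Grimme, 1 M) above the reactant at its lowest located minimum at ωB97M-V/def2-TZVP//B3LYP-D3(BJ)/def2-SVP in the gas phase. The blind forecast of 27.0 kcal/mol for the barrier in free energy (low modes after Grimme, 1 M) above the reactant at its lowest located minimum at ωB97M-V/def2-TZVP//B3LYP-D3(BJ)/def2-SVP in the gas phase lies 4.5 kcal/mol over the calculated value.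

Next comes the hydrogen on its way across. The starting molecule has H9-C9 at 1.10 Å at the reactant end of the path. The optimised structure of the transition state has H9-C9 at 1.36 Å at the transition state. The forecast of 1.38 Å for H9-C9 is 0.02 Å longer than the calculated value and counts as a hit.

Turn to the bond that H9 is heading for. The sulfenic acid comes with H9-O7 at 0.98 Å at the product end of the path. The same optimised structure has H9-O7 at 1.24 Å at the transition state. The forecast of 1.28 Å for H9-O7 is 0.04 Å longer than the calculated value and counts as a hit.

The sulfur-sulfur bond runs from S2-S5 at 2.23 Å at the reactant end of the path to S2-S5 at 2.55 Å at the transition state. The ring of five atoms in this structure shows an angle H9-C9-S2-S5 of 6° at the transition state.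

Lengths are one way to follow the bonds, and electrons are another. By bond order is meant the Wiberg bond order in the IAO basis, by charge the IAO charge, at B3LYP-D3(BJ)/def2-SVP. The hydrogen stands between a bond order of 0.44 for H9-O7 at the transition state and a bond order of 0.44 for H9-C9. The bond order of H9-C9 at the transition state, 0.44, and that of S2-S5, 0.44, are about the same. The two bonds beside them come in with a bond order of 1.31 for C9-S2 at the transition state and a bond order of 1.11 for S5-O7.

What of the charges on the sulfinyl group? S5 goes in with a charge of 0.96 e on S5 at the reactant end of the path and stands at a charge of 0.71 e on S5 at the transition state. O7 goes in with a charge of -0.81 e on O7 at the reactant end of the path and stands at a charge of -0.65 e on O7 at the transition state. The hydrogen in transit carries a charge of 0.16 e on H9 at the reactant end of the path, and then a charge of 0.25 e on H9 at the transition state.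

That leaves the shape of the whole event. The path has a single stage, and along the path H9-C9 and H9-O7 change together. How far has each bond come at the top? H9-C9 has covered 55% of the way to its product bond order at the transition state, and H9-O7 has covered 52% of the way to its product bond order. At the transition state, H9-C9 and H9-O7 are about equally far along. For the sulfur-sulfur bond, S2-S5 has covered 46% of the way to its product bond order at the transition state. The three forming and breaking bonds have made 51% of their change in bond order on average, with a synchronicity of 0.95 at the transition state. The blind forecast that the transition state would be central holds: the transition state is central.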